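How does the step `CCC(=O)[C:8]([CH2:7][CH2:9][CH:2]=[CH2:5])=[CH2:4]>>CCC(=O)[C:8](=[CH2:7])[CH2:4][CH2:5][CH:2]=[CH2:9]` run along its path, and how high is its barrier?

C8 carries an acyl group, a carbonyl carbon that also bears an ethyl group, and C8 is itself one of the reacting atoms. It is double-bonded to the methylene C4 and single-bonded to the methylene C7. C7 is joined to the methylene C9, C9 is joined to C2, and C2 is double-bonded to the terminal methylene C5. Reactant and product as drawn are the same compound, `C=CCCC(=C)C(=O)CC`, with the labels moved. C5-C4 forms and C9-C7 breaks. C2-C9 rises to a double bond and C7-C8 rises to a double bond, while C5-C2 drops to a single bond and C8-C4 drops to a single bond. The atoms C4, C5, C2, C9, C7 and C8 make up the ring of six atoms of the transition state, which in the calculation is a boat.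

The step drawn here, read from left to right, is a Cope rearrangement.

The forecaster reasoned that both ends of the path were the same molecule, so the transition state should sit at the midpoint. It argued that neither bond should lead and that the two should change together. The forecaster expected one saddle point with no intermediate and no shoulder on the way. The forecaster judged that a boat ring would cost more than a chair ring because of eclipsing across the ring. The forecaster expected the acyl group on C8 to lower the barrier by stabilising partial diradical character at the allyl centres. The forecaster inferred its figure for the barrier from these two effects.

What follows is electronic energy at B3LYP-D3(BJ)/def2-SVP in the gas phase wherever nothing else is named, with each barrier counted from the minimum at the reactant end of the path. By bond order is meant the Wiberg bond order in the IAO basis, by charge the IAO charge.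

The bonds to watch are C5-C4 and C9-C7. At 25% of the stretch of the path in which the bonds change the electronic energy at B3LYP-D3(BJ)/def2-SVP in the gas phase is 29.8 kcal/mol above the minimum at the reactant end of the path, with C5-C4 at 2.39 Å (bond order 0.14), C9-C7 at 1.88 Å (0.78).

Where does the transition state lie? The transition state comes at 51% of the stretch of the path in which the bonds change. The blind forecast that the transition state would be central holds: the two forming and breaking bonds have made 51% of their change in bond order at the transition state, on average: by that measure (under 40% early, over 60% late) it is central; where it lies on the way, in per cent of the stretch, is another measure.

Now C5-C4 and C9-C7 once more. At 51% of the stretch of the path in which the bonds change the electronic energy at B3LYP-D3(BJ)/def2-SVP in the gas phase is 38.9 kcal/mol above the minimum at the reactant end of the path, with C5-C4 at 2.14 Å (bond order 0.45), C9-C7 at 2.16 Å (0.42). At 51% of that stretch the path is not yet at its end: the energy there lies 36.2 kcal/mol above the minimum at the product end of the path. The step comes with a 2.7 kcal/mol reaction energy in electronic energy between the minima at the two ends of the path at B3LYP-D3(BJ)/def2-SVP in the gas phase.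

How high is the barrier? The calculation gives a barrier of 45.0 kcal/mol in electronic energy above the minimum at the reactant end of the path at ωB97M-V/def2-TZVP//B3LYP-D3(BJ)/def2-SVP in the gas phase. The path's own value is a barrier of 38.9 kcal/mol in electronic energy above the minimum at the reactant end of the path at B3LYP-D3(BJ)/def2-SVP in the gas phase. The blind forecast of 39.0 kcal/mol for the barrier in electronic energy above the minimum at the reactant end of the path at B3LYP-D3(BJ)/def2-SVP in the gas phase came out 0.1 kcal/mol too high, which counts as a hit.

Do C5-C4 and C9-C7 change together or one after the other? The blind forecast that the two bonds would change together along the path is one that the numbers lean slightly against: the bond orders put the breaking of C9-C7 a little ahead of the forming of C5-C4, though not by enough on every measure for a firm call. The forecast that the path would run in one stage holds: the path runs in one stage.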